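`CO[C:7](=O)[C@:4]1(C)[CH:9]=[CH:8][C:3](OC(C)C)=[CH:2]1`

Start at C4, a ring carbon with no hydrogen: it carries a methyl group and the ester group, whose carbonyl carbon is C7. Its two ring neighbours, C9 and C2, each carry one hydrogen. C3 bears an isopropoxy group, and the five-membered ring holds two double bonds, C9-C8 and C3-C2. The step as drawn is `CO[C:7](=O)[C@:4]1(C)[CH:9]=[CH:8][C:3](OC(C)C)=[CH:2]1>>CO[C:7](=O)[C@H:9]1[C:4](C)=[CH:2][C:3](OC(C)C)=[CH:8]1`.

The step drawn here, read from left to right, is a [1,5]-sigmatropic shift of an acyl group around a cyclopentadiene ring.

C7-C4 breaks and C7-C9 forms in the same step. C4-C2 rises to a double bond, and so does C8-C3, while C9-C8 and C3-C2 each drop to a single bond. The methyl group stays on C4, and C9 ends up holding the ester group and its hydrogen.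

From the structures one would expect the carbonyl carbon C7 to bridge C4 and C9 through its empty orbital. The forecaster reasoned that an ester group should therefore migrate far more easily than a simple alkyl group would. The forecaster expected the isopropoxy group on C3 to trim the barrier a little. The forecaster also expected the step to release a little energy, since the product would trade a quaternary centre for a tertiary one and would gain a more substituted double bond.

Now to the height of the climb. The level is ωB97M-V/def2-TZVP//B3LYP-D3(BJ)/def2-SVP in the gas phase and the energies are given in electronic energy, unless something else is named; a barrier is counted from the reactant at its lowest located minimum. The calculation gives a 32.2 kcal/mol barrier in electronic energy above the reactant at its lowest located minimum at ωB97M-V/def2-TZVP//B3LYP-D3(BJ)/def2-SVP in the gas phase. For that same climb, the blind forecast of 27.0 kcal/mol for the barrier in electronic energy above the reactant at its lowest located minimum at ωB97M-V/def2-TZVP//B3LYP-D3(BJ)/def2-SVP in the gas phase came out 5.2 kcal/mol too low.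

That figure leaves the vibrations out, and they come in one term at a time. The zero-point correction leaves a 30.7 kcal/mol barrier in electronic energy with zero-point energy above the reactant at its lowest located minimum at ωB97M-V/def2-TZVP//B3LYP-D3(BJ)/def2-SVP in the gas phase. Next in line stands a 30.6 kcal/mol barrier in enthalpy above the reactant at its lowest located minimum at ωB97M-V/def2-TZVP//B3LYP-D3(BJ)/def2-SVP in the gas phase.

The next quantity is the one a chemist uses to judge the rate of a step: the gap between the saddle point and the starting minimum with heat and disorder both counted.

The plain harmonic treatment yields a 31.4 kcal/mol barrier in free energy (harmonic, 1 atm) above the reactant at its lowest located minimum at ωB97M-V/def2-TZVP//B3LYP-D3(BJ)/def2-SVP in the gas phase. Changing the standard state yields a 31.4 kcal/mol barrier in free energy (harmonic, 1 M) above the reactant at its lowest located minimum at ωB97M-V/def2-TZVP//B3LYP-D3(BJ)/def2-SVP in the gas phase. Treating the low modes separately yields a 31.0 kcal/mol barrier in free energy (low modes after Grimme, 1 atm) above the reactant at its lowest located minimum at ωB97M-V/def2-TZVP//B3LYP-D3(BJ)/def2-SVP in the gas phase. With both changes in place, the figure is a 31.0 kcal/mol barrier in free energy (low modes after Grimme, 1 M) above the reactant at its lowest located minimum at ωB97M-V/def2-TZVP//B3LYP-D3(BJ)/def2-SVP in the gas phase.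

The starting point of the count is a choice as well. So far the zero has been the reactant at its lowest located minimum, but the path itself begins at a minimum of its own. From there the climb comes to a 28.4 kcal/mol barrier in electronic energy above the minimum at the reactant end of the path at ωB97M-V/def2-TZVP//B3LYP-D3(BJ)/def2-SVP in the gas phase.

Last, where the step leads. The path closes on a -6.5 kcal/mol reaction energy in electronic energy between the minima at the two ends of the path at ωB97M-V/def2-TZVP//B3LYP-D3(BJ)/def2-SVP in the gas phase. Then comes a -7.4 kcal/mol reaction energy in electronic energy between the minima at the two ends of the path at B3LYP-D3(BJ)/def2-SVP in the gas phase. The final figure is a -3.3 kcal/mol reaction energy in electronic energy between the separate, relaxed molecules of the two sides at ωB97M-V/def2-TZVP//B3LYP-D3(BJ)/def2-SVP in the gas phase. The blind forecast of -4.0 kcal/mol for the reaction energy in electronic energy between the separate, relaxed molecules of the two sides at ωB97M-V/def2-TZVP//B3LYP-D3(BJ)/def2-SVP in the gas phase came out 0.7 kcal/mol too low, which counts as a hit.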